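Let us start at the board with what the drawing gives us: `c1ccc([N+:6](=[CH2:8])[O-:2])cc1.CC[C:9]#[CH:1]>>CC[C:9]1=[CH:1][O:2][N:6](c2ccccc2)[CH2:8]1`. On the left stands the nitrone `[CH2:8]=[N+:6]([O-:2])c1ccccc1`, with a phenyl group on N6, the oxygen O2 on that same nitrogen, and C8 as a bare methylene end. Its partner is the alkyne `[CH:1]#[C:9]CC`, where C1 carries only a hydrogen and C9 carries an ethyl group. C8-C9 forms and O2-C1 forms, so a ring of five atoms closes. C8-N6 is drawn double in the nitrone and single in the product, and C9-C1 is drawn triple in the alkyne and double in the product.

Now we make our one change. We take the ethyl group off C9 and put a methylthio group there, which gives the alkyne `C#CSC` and the reaction `c1ccc([N+:6](=[CH2:8])[O-:2])cc1.CS[C:9]#[CH:1]>>CS[C:9]1=[CH:1][O:2][N:6](c2ccccc2)[CH2:8]1`. The group we touched therefore sits directly on an atom that gains a bond.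

What should that do? From the structures one would expect the ethyl group to leave the alkyne behaving much like an unactivated one. The forecaster reasoned that the lone pair on sulfur would conjugate with the alkyne and raise its highest occupied orbital. It reasoned that this would make the alkyne a better partner for the electrophilic carbon end of the nitrone. The forecaster thought the sulfur would also weaken the triple bond and that less distortion would be needed to reach the transition state. The forecaster expected the methylthio member to have the lower barrier and guessed a size for the gap.

Here the level is ωB97M-V/def2-TZVP//B3LYP-D3(BJ)/def2-SVP in the gas phase, energies are told in electronic energy and a barrier is measured from the separated molecules, save where something else is named. On the order of the two members, the blind forecast that the methylthio member would have the lower barrier holds: the barrier in electronic energy above the separated molecules at ωB97M-V/def2-TZVP//B3LYP-D3(BJ)/def2-SVP in the gas phase for the methylthio member, 8.0 kcal/mol, is lower than that for the ethyl member, 12.1 kcal/mol. The blind forecast of 2.5 kcal/mol for the gap by which the methylthio member would lie below the other, both barriers taken in electronic energy above the separated molecules at ωB97M-V/def2-TZVP//B3LYP-D3(BJ)/def2-SVP in the gas phase, came out 1.6 kcal/mol too small, which counts as a hit. From one member to the other, the barrier in electronic energy above the separated molecules at ωB97M-V/def2-TZVP//B3LYP-D3(BJ)/def2-SVP in the gas phase of the methylthio member lies 4.1 kcal/mol below that of the ethyl member.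

Let us now look inside each transition state, where charges are IAO charges and bond orders are Wiberg bond orders in the IAO basis, at B3LYP-D3(BJ)/def2-SVP. The change sits on C9, and we begin with that atom. What charge does it carry in each member? The charge on C9 at the transition state of the methylthio member, -0.25 e, is more negative than that at the transition state of the ethyl member, -0.07 e.

Next we take the two new bonds, C8-C9 and O2-C1. For the methylthio member, O2-C1 and C8-C9 are about equally far along at the transition state of the methylthio member. How evenly do the bonds change in each member? The synchronicity at the transition state of the methylthio member, 1.00, is larger than that at the transition state of the ethyl member, 0.88. We can then check the remaining atoms and the overall progress of the two forming bonds: the two members are about the same in the mean share of their change in bond order that the two forming bonds have made, the charge on C8, the charge on O2 and the charge on C1, all at the transition state. And where does each saddle point sit along its path? The transition state is early in both members.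

Where does the step end? The products are the rings `CCC1=CON(c2ccccc2)C1` and `CSC1=CON(c2ccccc2)C1`, and the reaction energy in electronic energy between the separate, relaxed molecules of the two sides at ωB97M-V/def2-TZVP//B3LYP-D3(BJ)/def2-SVP in the gas phase for the methylthio member, -53.2 kcal/mol, is lower than that for the ethyl member, -51.6 kcal/mol. We finish on the barriers again, where the barrier in electronic energy above the separated molecules at B3LYP-D3(BJ)/def2-SVP in the gas phase for the methylthio member, 3.1 kcal/mol, is lower than that for the ethyl member, 6.9 kcal/mol.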